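How high is the barrier to turning one ring past the other in this amide? Start with the drawing: `Fc1c[c:1]([F:8])[c:2]([cH:10]c1)-[c:7]1[n:6](nc(C(=O)Nc2cccc(n2)C)[c:5]1[CH3:4])[CH3:3]`. The moving part is C7-C2, the single bond from a five-membered pyrazole ring to a phenyl ring bearing fluorines. What happens here is a rotation about the bond linking two aromatic rings, through the flat form. The second fluorine sits on the ring carbon opposite C2, out of reach of the pyrazole. On the pyrazole, the carboxamide sits on the carbon next to C5, and its nitrogen leads out to a methyl-bearing pyridine ring. The source of the structures and energies is OrbMol v2 (a neural network potential). Now the atoms that do the passing. Next to the axis, C5 bears a methyl group, N6 bears a methyl group, C10 bears a hydrogen and C1 bears a fluorine. In the flat form N6 lines up with C10, and C5 with C1. A second flat form, N6 beside C1, was left out.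

The forecaster, with only the drawing and the motion to go on, counted the methyl groups on N6 and C5 and the fluorine F8 around the bond, and judged that the start had to be strongly twisted, with conjugation too weak to do more than hold the rings somewhat short of perpendicular. In the flat form, it reasoned, the C5 methyl had to get past F8 and the N6 methyl past H10, and a methyl against fluorine still cost something even though fluorine is small. The five-membered ring splayed its outer bonds, which it took to relieve much of this compared with a biaryl of six-membered rings. In-plane bending of the rings and stretching of the central bond looked likely to soften the peak further. The carboxamide beside the C5 methyl seemed to buttress it, keeping that side tight. Regained conjugation at the top was credited with offsetting a little of the cost. The forecaster settled on a moderate barrier, enough to hinder rotation but far too low to lock the forms apart.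

Now it is the calculation's turn. The potential approximates ωB97M-V/def2-TZVPD. Follow the rotation first. The twist about C7-C2 goes from about 60° at the outset to 0° at the top and to about 60° at the finish. The torsion angle N6-C7-C2-C1 measures 180° at the top. Keep the labels straight for the contacts: H3 belongs to the methyl on N6, H4 to the methyl on C5, and H10 is the hydrogen on C10. Where N6 passes C10, the nearest approach is H3···H10 at 1.97 Å, and where C5 passes C1, H4···F8 closes to 2.31 Å at the top. C7-C2 moves from 1.47 Å through 1.49 Å at the top to 1.47 Å. The angle C7-C2-C10 reads 123° at the top, against 122° at the outset and 122° at the finish. On to the energy. Barriers count from the starting minimum, in gas-phase electronic energy. The energy profile gives a climb of 13.9 kcal/mol to the saddle point. The path was traced from one starting conformer. The end lies at 0.0 kcal/mol against the start, which counts as level. Last, the scorecard for the forecast. On the barrier the forecaster gave 11.0 kcal/mol, which is 2.9 kcal/mol too low. On the twist at the start the forecaster gave 66°, which is about 6° too wide.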